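The bond to be made in `C/[CH:8]=[C:7](/N)[CH2:4][C:2](N)=O>>C[CH:8]([C:2](N)=O)[C:7](N)=[CH2:4]` is C2-C8, and the bond to be broken is C4-C2. A class means here the same pattern of bonds that form, break or change their order, between the same elements; its members are steps of two public data sets, computed anew.

What is the reactant? It is an open chain of carbons. A methyl group stands on C8, which also carries one hydrogen and is joined by a double bond to C7. C7 bears an amino group and is joined by a single bond to C4, a methylene carbon. C4 is joined in turn to C2, the carbonyl carbon of a primary amide: C2 bears a doubly bonded oxygen and a second amino group.

Which atom changes its partner? C2 does. It leaves C4 and takes up C8, two bonds along the chain, and it carries its oxygen and its amino group with it. The amide group stays whole, its carbon-oxygen and carbon-nitrogen bonds as drawn on both sides. C7 lies between the two carbons that exchange C2, and it is bonded to both of them on both sides of the arrow.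

What becomes of the double bond? C4-C7 rises to a double bond, and C7-C8 drops to a single bond. No hydrogen changes its carbon: C4 keeps two and C8 keeps one. The amino group on C7 stays on C7.

What is new in the product? C8 now bears its methyl group, its hydrogen, C7 and the amide carbon C2, all by single bonds. C4 has become a methylene end, joined to C7 alone.

Which atoms take part at the saddle point? C2, C4, C7 and C8: there the reacting atoms form a ring of four atoms.

Barriers from the minimum at the reactant end of the path, in electronic energy, in the gas phase, on geometries optimised at B3LYP-D3(BJ)/def2-SVP. 71.0 kcal/mol at M06-2X/def2-TZVP, 72.1 kcal/mol at ωB97M-V/def2-TZVP: this step's barrier moves by +1.1 kcal/mol between the two. The class's own record, 808 steps computed alike: a median move of +0.4 kcal/mol, eight of ten from -1.1 kcal/mol to +2.2 kcal/mol: this step lies inside that span. A small median move, +0.4 kcal/mol: what counts on a next step of this class computed alike is the allowance, 1.8 kcal/mol around the barrier at M06-2X/def2-TZVP with the median added: it held in eight of ten or more of these steps. This step's own sum, 71.4 kcal/mol, misses its barrier at ωB97M-V/def2-TZVP by 0.7 kcal/mol: within the allowance; without the median added the miss is 1.1 kcal/mol; this step is itself among the 808 steps counted.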